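The question is which bonds change in the step `C=[C:4]([OH:1])[O:9][CH:7]=O>>C=[C:4]=[O:9].O=[CH:7][OH:1]`, how far apart two kinds of calculation put its barrier, and what is to be allowed for on a next step of its class. C7-O1 has to form, C7-O9 and C4-O1 have to break, and C4-O9 rises to a double bond in this step. What is called its class here: steps of two public data sets, computed anew, whose bonds form, break and change in order between the same elements and in the same pattern as this one's.

The reactant `C=[C:4]([OH:1])[O:9][CH:7]=O` is the formate ester of the enediol form of acetic acid, an open chain with no formal charge. C4 carries a methylene end through a carbon-carbon double bond, the hydroxyl oxygen O1 and the bridging oxygen O9. O9 links C4 to C7, the formyl carbon. C7 carries one hydrogen and a carbonyl oxygen that bears no label. O1 carries the hydroxyl hydrogen, and this hydrogen stays on O1 on both sides of the arrow. The methylene end and the carbonyl oxygen stand outside the list of bonds that change.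

One molecule stands on the left and two on the right. The reacting atoms are C4, O1, C7 and O9, and at the saddle point they form a ring of four atoms. The hydroxyl oxygen O1 passes from C4 to C7, while O9 parts from C7 and remains on C4. New in the products are the C4-O9 double bond, which gives ketene `C=[C:4]=[O:9]`, with C4 bearing the methylene end and O9 alone, and the C7-O1 bond, which gives formic acid `O=[CH:7][OH:1]`, with C7 bearing the hydroxyl group, the carbonyl oxygen and its hydrogen.

Counted from the minimum at the reactant end of the path: electronic energies, gas phase, geometries from B3LYP-D3(BJ)/def2-SVP throughout. 52.3 kcal/mol at M06-2X/def2-TZVP, 49.2 kcal/mol at ωB97M-V/def2-TZVP: this step's barrier moves by -3.1 kcal/mol between the two. For that change the class's median is -3.6 kcal/mol over 112 steps computed alike; eight of ten lie between -5.0 kcal/mol and -2.8 kcal/mol; this step lies inside that span. The barrier at M06-2X/def2-TZVP with the class's median added came within 1.4 kcal/mol of the barrier at ωB97M-V/def2-TZVP in eight of ten or more of these steps: allow for as much on a next step of the class. This step's own sum, 48.7 kcal/mol, misses its barrier at ωB97M-V/def2-TZVP by 0.5 kcal/mol: within the allowance; taken as it is, the barrier at M06-2X/def2-TZVP misses that at ωB97M-V/def2-TZVP by 3.1 kcal/mol; this step is one of the 112 steps counted.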